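`CC(=O)OC[Se:6]C.FC(F)(F)[C:9](=[O:8])[O:5][OH:1]`

When O1 leaves O5 for selenium, does H1 move in the same motion, or does O1-H1 remain intact at the transition state? The reaction as drawn is `CC(=O)OC[Se:6]C.FC(F)(F)[C:9](=[O:8])[O:5][OH:1]>>CC(=O)OC[Se@@:6](C)=[O:1].FC(F)(F)[C:9]([OH:8])=[O:5]`. As drawn, from left to right, this step is an oxidation of a selenide to the selenoxide by a peracid. Partner A is `C[Se:6]COC(C)=O`, which bears Se6, and partner B is `[O:8]=[C:9]([O:5][OH:1])C(F)(F)F`, which bears O1, O5, H1, O8 and C9.

Read off the drawing, two bonds form and two break: Se6-O1 and H1-O8 are new, while O1-H1 and O1-O5 are lost. C9-O8 drops to a single bond and O5-C9 rises to a double bond. Se6 carries a methyl group and a methylene group, and that methylene group bears the oxygen of an acetate ester; C9 carries the trifluoromethyl group. The drawing settles only this bookkeeping. What has moved at the transition state, and does charge pass between the partners?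

The calculation locates that point with a single imaginary frequency of 282i cm-1, and the path runs in one stage. Its optimised structure has Se6-O1 at 2.45 Å and H1-O8 at 1.90 Å and O1-H1 at 0.99 Å and O1-O5 at 1.67 Å at the transition state. Where did the breaking bonds begin? The path opens with an O1-O5 distance of 1.43 Å at the reactant end of the path and an O1-H1 distance of 1.00 Å. A length needs a yardstick, and bond orders supply one: charges are IAO charges and bond orders are Wiberg bond orders in the IAO basis, at B3LYP-D3(BJ)/def2-SVP. O1-O5 has made 32% of its change in bond order at the transition state, and Se6-O1 has made 24% of its change in bond order. For the hydrogen, O1-H1 has made -4% of its change in bond order, and H1-O8 has made 8% of its change in bond order. As for the opening question, along the path O1-H1 lags behind O1-O5. Along the path H1-O8 and O1-H1 change together. Where between the ends does this lie? On average the four forming and breaking bonds stand at 15% of their change in bond order at the transition state, and this is an early transition state.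

Which way does charge run? Partner A has given up 0.29 e of charge at the transition state, and partner B has taken up 0.29 e of charge at the transition state. The selenium centre holds 0.19 e on Se6 at the reactant end of the path and then 0.34 e on Se6 at the transition state. Which pairing of frontier orbitals lies in that direction? The gap from the HOMO of partner B to the LUMO of partner A at B3LYP-D3(BJ)/def2-SVP, 8.6 eV, is larger than the gap from the HOMO of partner A to the LUMO of partner B at B3LYP-D3(BJ)/def2-SVP, 4.4 eV.

Now to energies: here the level is ωB97M-V/def2-TZVP//B3LYP-D3(BJ)/def2-SVP in the gas phase, energies are told in electronic energy and a barrier is measured from the complex of the two partners, save where something else is named. What does it cost to bend each partner into shape? The electronic distortion energy of partner A at B3LYP-D3(BJ)/def2-SVP in the gas phase, 0.6 kcal/mol, is smaller than that of partner B, 12.2 kcal/mol. Against that stands an electronic interaction energy of -19.5 kcal/mol between the two distorted partners at the transition state at B3LYP-D3(BJ)/def2-SVP in the gas phase. How high is the climb, then? The calculation gives a barrier of 14.0 kcal/mol at ωB97M-V/def2-TZVP//B3LYP-D3(BJ)/def2-SVP in the gas phase, in electronic energy, above the complex of the two partners. Where does the step end? It closes with a reaction energy of -41.2 kcal/mol at ωB97M-V/def2-TZVP//B3LYP-D3(BJ)/def2-SVP in the gas phase, in electronic energy, between the minima at the two ends of the path.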